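`C[Se@@:9]([CH2:8][C:6](c1ncco1)=[CH2:5])=[O:2]>>C[Se:9][O:2][CH2:5][C:6](c1ncco1)=[CH2:8]`

`CC(C)(C)[C:6](=[CH2:5])[CH2:8][Se@@:9](C)=[O:2]>>CC(C)(C)[C:6]([CH2:5][O:2][Se:9]C)=[CH2:8]`

The two reactions shown share their class: either one, taken from left to right as drawn, is a [2,3]-sigmatropic rearrangement of an allylic sulfoxide or selenoxide (the Mislow-Evans type).

The single change between the two structures is the group on C6: an oxazol-2-yl group in the oxazol-2-yl member, a tert-butyl group in the tert-butyl member. On the left-hand side of each reaction, Se9 carries a methyl group, a doubly bonded O2 and the methylene carbon C8; C8 is joined to C6, and C6 is doubly bonded to the terminal methylene carbon C5. On the right-hand side, the labelled atoms form an open chain, in the sequence C8, C6, C5, O2, Se9, with C8 as the terminal methylene carbon. In both members the right-hand side has the C5-O2 bond, absent on the left-hand side, and the C8-Se9 bond is gone. Se9-O2 and C5-C6, double on the left-hand side, are single on the right-hand side; C6-C8, single on the left-hand side, is double on the right-hand side. The changed group stands on C6 on each side. C6 is an atom of both C5-C6 and C6-C8, and it is next to C5 and C8, the carbon atoms of the bond that forms and of the bond that breaks.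

A reaction energy is, for both members, the difference between the reactant and the product, each at its lowest located minimum, left-hand side subtracted from right-hand side; the level B3LYP-D3(BJ)/def2-SVP and the gas phase are common to the four reaction energies; the structures of reactants and products were optimised once, at B3LYP-D3(BJ)/def2-SVP, and their harmonic frequencies come from that level too; lower means further towards the negative; at 1.0 kcal/mol or less apart, two reaction energies are too close to call; in the free energies the temperature is 298.15 K and each molecule is an ideal gas at 1 atm.

In electronic energy the oxazol-2-yl member shows a reaction energy of -16.6 kcal/mol, the tert-butyl member one of -18.6 kcal/mol, so that the tert-butyl member lies 2.0 kcal/mol lower.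

The oxazol-2-yl member has a reaction energy of -15.3 kcal/mol in free energy, the tert-butyl member one of -17.6 kcal/mol, so that the tert-butyl member lies 2.3 kcal/mol lower.

The tert-butyl member's reaction energy less the oxazol-2-yl member's equals the energy of an exchange on paper, in which the tert-butyl member's reaction runs forwards and the oxazol-2-yl member's backwards.

From electronic energy to free energy, +1.3 kcal/mol is the shift of the oxazol-2-yl member's reaction energy and +1.0 kcal/mol that of the tert-butyl member's; that takes the difference from -2.0 kcal/mol to -2.3 kcal/mol: a change of 0.3 kcal/mol.

For 66 counted pairs from 59 reactions of the class, a reaction energy shifts by 0.5 kcal/mol in the median, a difference by 0.5 kcal/mol (sizes only); eight in ten differences change by 0.9 kcal/mol at most; for the 39 pairs that can be ranked in electronic energy, the ranking in free energy is the same in 33, reversed in none and too close to call in 6; this pair is one of the pairs counted for the class.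

In the case of one more pair from this class, the difference in electronic energy serves as the estimate in free energy, to within 0.9 kcal/mol eight times out of ten; the lower member stays the lower in 33 of 39 pairs that can be ranked; for a single reaction energy the median shift, 0.5 kcal/mol, is not above the 0.5 kcal/mol by which a difference changes; the 0.9 kcal/mol reflects how the differences scatter, not how accurate the harmonic treatment is.

This pair: a change of 0.3 kcal/mol in the difference, within the 0.9 kcal/mol that covers eight pairs in ten; the tert-butyl member stays the lower member, in electronic energy and in free energy.

How often such an estimate holds was counted on some computed cases of the class; for further cases it may hold less often.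

With the geometries unchanged, a better level, ωB97M-V/def2-TZVP, gives electronic reaction energies of -12.0 kcal/mol for the oxazol-2-yl member and -15.6 kcal/mol for the tert-butyl member.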